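`O=Cc1cccc([C:4]#[N+:9][S-:6])c1.Br[C:1]#[CH:8]>>O=Cc1cccc(-[c:4]2[n:9][s:6][c:1](Br)[cH:8]2)c1`

`COCc1cccc([C:4]#[N+:9][S-:6])c1.Br[C:1]#[CH:8]>>COCc1cccc(-[c:4]2[n:9][s:6][c:1](Br)[cH:8]2)c1`

One class holds both reactions shown: taken from left to right as drawn, either one is a 1,3-dipolar cycloaddition of a nitrile sulfide to an alkyne.

Both reactions use the same alkyne as one partner, with bromine on C1 and hydrogen on C8. Both also use a benzene ring carrying a nitrile sulfide unit as the other partner: C4 is bonded to the ring and triple-bonded to N9, and N9 is bonded to S6, with a formal plus charge on N9 and a formal minus charge on S6. The left-hand side of each reaction is two separate molecules. The right-hand side is a single molecule, with a new five-membered ring attached to the benzene ring. The atoms of that new ring are C4, N9, S6, C1 and C8. Two bonds are new on the right: C4-C8 forms, and S6-C1 forms. No link between the labelled atoms is gone, but C4-N9 and C8-C1, drawn triple on the left, are ring bonds on the right, and the two formal charges are gone. The changed group is the other substituent on the benzene ring: a formyl group in the formyl member, a methoxymethyl group in the methoxymethyl member. On both sides it stands meta to the ring carbon that holds C4. That places it further off from the atoms whose bonds change, with ring carbons between it and C4.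

Right-hand side less left-hand side, taken between the separate, relaxed molecules of the two sides: that is either member's reaction energy; the reaction energies compared are electronic ones, for the gas phase; lower means further towards the negative; at 1.0 kcal/mol or less apart, two reaction energies are too close to call; the same structures, those optimised at B3LYP-D3(BJ)/def2-SVP, are used at both levels. The reaction energies at B3LYP/def2-SVP are -78.2 kcal/mol (the formyl member) and -76.7 kcal/mol (the methoxymethyl member); the formyl member's reaction energy is the lower of the two, by 1.5 kcal/mol. At B3LYP-D3(BJ)/def2-SVP the reaction energy of the formyl member is -85.8 kcal/mol and that of the methoxymethyl member -84.3 kcal/mol, so that the formyl member lies 1.5 kcal/mol lower. The difference, the methoxymethyl member's reaction energy less the formyl member's, is what a formal exchange would cost or give: the methoxymethyl member's reaction forwards together with the formyl member's backwards. The formyl member's reaction energy shifts by -7.6 kcal/mol between B3LYP/def2-SVP and B3LYP-D3(BJ)/def2-SVP; the methoxymethyl member's shifts by -7.6 kcal/mol: the difference stays at +1.5 kcal/mol, the same to the tenth. Within the class (434 counted pairs from 325 reactions), a pair's difference changes by a median of 0.3 kcal/mol, against 8.4 kcal/mol for a reaction energy alone, both as sizes; in eight pairs out of ten the change is 0.9 kcal/mol or less; a lower member can be named at B3LYP/def2-SVP in 262 pairs: at B3LYP-D3(BJ)/def2-SVP the same member is lower in 212, the other in none, and the call is too close in 50; this pair was itself counted for the class. Looking ahead to the next pair of this class, take the difference at B3LYP-D3(BJ)/def2-SVP to be its value at B3LYP/def2-SVP: within 0.9 kcal/mol of that value eight times out of ten; of the 262 ranked pairs the ranking survives in 212; single reaction energies are shifted at least twice as much, 8.4 kcal/mol against 0.3 kcal/mol in the median; the 0.9 kcal/mol reflects how the differences scatter, not how accurate either level is. The rule holds exactly here: the difference is the same to the tenth at both settings; the ranking is the same both times: the formyl member lies lower at B3LYP/def2-SVP and at B3LYP-D3(BJ)/def2-SVP.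

How often such an estimate holds was counted on some computed cases of the class; for further cases it may hold less often.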